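`C[C:1]1(C)[CH:3]=[CH:2][CH:5]=[C:6](c2ccc(F)cc2)[S:4]1>>C[C:1](C)=[CH:3]/[CH:2]=[CH:5]\[C:6](c1ccc(F)cc1)=[S:4]`

`C[C:1]1(C)[CH:3]=[CH:2][CH:5]=[C:6](c2cccc(Cl)c2)[S:4]1>>C[C:1](C)=[CH:3]/[CH:2]=[CH:5]\[C:6](c1cccc(Cl)c1)=[S:4]`

Taken from left to right as drawn, the one reaction is a six-electron ring opening of a 2H-thiopyran, in which the bond from sulfur to the saturated ring carbon breaks, to an open-chain thiocarbonyl compound with a cis middle double bond and so is the other.

The single change between the two structures lies in the aryl group on C6: it is 4-fluorophenyl in the 4-fluorophenyl member and 3-chlorophenyl in the 3-chlorophenyl member. On the left-hand side of each reaction stands a six-membered ring with one sulfur atom in it. Around that ring the atoms run S4, C1, C3, C2, C5, C6 and back to S4, and C1 carries two methyl groups. On the right-hand side stands an open chain, with the thiocarbonyl group at C6 on one end and the two methyl groups on C1 at the other. In both members S4-C1 breaks, and the ring is gone. S4-C6, C1-C3 and C2-C5 each rise to a double bond. C3-C2 and C5-C6 each drop to a single bond. The aryl group sits on C6 on both sides, and C6 is an atom whose bonds change. The halogen atom sits further off, on the aryl ring. In the 4-fluorophenyl member the fluorine stands on the ring carbon opposite the one bonded to C6; in the 3-chlorophenyl member the chlorine stands on a ring carbon two bonds from that one.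

Both reaction energies are defined alike: the difference between the reactant and the product, each at its lowest located minimum, with the left-hand side subtracted; reactants and products keep their gas-phase structures, and the solvent model is applied to these in a single-point calculation; the reaction energies compared are electronic ones, from the single level B3LYP-D3(BJ)/def2-SVP; lower means further towards the negative; at 1.0 kcal/mol or less apart, two reaction energies are too close to call. Taken in the gas phase, the reaction energy is 13.3 kcal/mol in the 4-fluorophenyl member's case and 12.1 kcal/mol in the 3-chlorophenyl member's; the difference comes to 1.2 kcal/mol, and the lower value belongs to the 3-chlorophenyl member. In a conductor-like polarizable continuum model of toluene the 4-fluorophenyl member shows a reaction energy of 12.5 kcal/mol, the 3-chlorophenyl member one of 11.4 kcal/mol; the two differ by 1.1 kcal/mol, with the 3-chlorophenyl member the lower. Run the 3-chlorophenyl member's reaction forwards and the 4-fluorophenyl member's backwards, on paper: the energy of that exchange is the 3-chlorophenyl member's reaction energy less the 4-fluorophenyl member's. Putting the conductor-like model of toluene in place of the gas phase shifts the 4-fluorophenyl member's reaction energy by -0.8 kcal/mol and the 3-chlorophenyl member's by -0.7 kcal/mol; that takes the difference from -1.2 kcal/mol to -1.1 kcal/mol: a change of 0.1 kcal/mol. In this class, where 222 pairs of 205 reactions are counted, a pair's difference changes by a median of 0.3 kcal/mol, against 0.7 kcal/mol for a reaction energy alone, both as sizes; in eight pairs out of ten the change is 0.6 kcal/mol or less; ranking is possible in the gas phase for 181 pairs: in the conductor-like model of toluene the ranking comes out the same in 177, opposite in none, too close to call in 4; this pair was itself counted. Given a further pair from this class, the difference in the conductor-like model of toluene can be put equal to the one in the gas phase, a rule that is off by 0.6 kcal/mol or less eight times out of ten; the lower member stays the lower in 177 of 181 pairs that can be ranked; single reaction energies are shifted at least twice as much, 0.7 kcal/mol against 0.3 kcal/mol in the median; the accuracy of the continuum model is not what these counts test. This pair's own difference changes by 0.1 kcal/mol between the two settings, within the rule's 0.6 kcal/mol; and the 3-chlorophenyl member keeps the lower reaction energy from the gas phase to the conductor-like model of toluene.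

How often such an estimate holds was counted on some computed cases of the class; for further cases it may hold less often.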